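One reacting carbon carries just a hydrogen, the other a hydrogen and an oxazole ring: `[CH:4]#[N+:8][O-:2].c1coc([CH:6]=[O:3])n1>>c1coc([C@H:6]2[O:2][N:8]=[CH:4][O:3]2)n1`. The step drawn here, read from left to right, is a 1,3-dipolar cycloaddition of a nitrile oxide to a carbonyl group. In the nitrile oxide, C4 is triple-bonded to N8, N8 bears the positive charge, and O2 on N8 bears the negative charge. In the aldehyde, C6 is double-bonded to O3, and the oxazole ring is joined to C6 through the ring carbon that stands between the ring oxygen and the ring nitrogen. Two bonds form: O3 of the aldehyde joins C4 in the new bond C4-O3, and O2 of the nitrile oxide joins C6 in the new bond O2-C6. C4-N8 drops to a double bond, and O3-C6 drops to a single bond. The product is drawn with no formal charges. Its new ring has five atoms: C6, O2, N8, C4 and O3. C6 in the product bears four different groups, and the drawing gives it a defined configuration. The level is B3LYP-D3(BJ)/def2-SVP throughout, and the kind of energy is electronic; barriers are heights above the separated molecules; every structure stays as optimised in the gas phase; a solvent model changes the energy alone. In the gas phase this step's barrier is 12.4 kcal/mol; in a conductor-like polarizable continuum model of toluene it is 13.6 kcal/mol; the shift with the change of medium is +1.2 kcal/mol. Among the steps counted for the class, 72 in all, the shift of the barrier has +1.5 kcal/mol as its median and +1.2 kcal/mol to +1.9 kcal/mol as the span of eight in ten; this step belongs to those counted and lies at the lower edge of that span. Turning to a further step of this class, add 1.5 kcal/mol to the value in the gas phase, and the result estimates that step's barrier in the conductor-like model of toluene; the margin on that is 0.4 kcal/mol, the farthest that the span runs from its median; no error of a continuum model is in that margin, only the spread of the shift. On the present step 12.4 kcal/mol plus 1.5 kcal/mol comes out at 13.9 kcal/mol; computed in the conductor-like model of toluene, the barrier is 13.6 kcal/mol, a distance of 0.3 kcal/mol, inside the margin; with nothing added the gap would be 1.2 kcal/mol.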